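Which bonds have to be made and broken in `COC(=O)[CH-:7][S@+:2](C)[CH2:3][C:8](C(F)(F)F)=[CH2:6]>>COC(=O)[C@H:7]([CH2:6][C:8](C(F)(F)F)=[CH2:3])[S:2]C`, and how high is the barrier of this step?

Start with the two bonds that stand on one side of the arrow alone: C6-C7 forms and C3-S2 breaks. As drawn, from left to right, this step is a [2,3]-sigmatropic rearrangement of an allylic sulfonium or ammonium ylide.

Now take the reactant slowly. It carries two formal charges on neighbouring atoms and is neutral overall: S2 bears the positive charge and C7 the negative one. S2 has three carbon neighbours: a methyl group, C7 and C3. Its configuration is specified as drawn. C7 bears one hydrogen and the methyl ester group, attached through the carbonyl carbon. C3 is a methylene that links S2 to C8. C8 carries the trifluoromethyl group and is double-bonded to C6, a terminal methylene.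

Read the reacting atoms as one chain: C7, S2, C3, C8, C6. The two ends of that chain, C7 and C6, are the atoms that become joined, and C3-S2 lies inside it. The double bond of the chain also changes place: C8-C3 rises to a double bond, and C6-C8 drops to a single bond.

The product has no formal charges. The new bond C6-C7 makes C7 the stereocentre of the product, bearing hydrogen, the ester group, S2 and C6. S2 is now a thioether sulfur between C7 and its methyl group, C6 is the linking methylene, and C3 is the terminal methylene on C8.

Counted from the reactant at its lowest located minimum: electronic energies, gas phase, geometries from B3LYP-D3(BJ)/def2-SVP throughout. 6.5 kcal/mol at B3LYP-D3(BJ)/def2-SVP, 12.8 kcal/mol at ωB97M-V/def2-TZVP: this step's barrier moves by +6.3 kcal/mol between the two. Among the 31 steps of its class computed alike the median move is +6.3 kcal/mol; between +4.0 kcal/mol and +8.8 kcal/mol lie eight of ten: this step lies inside that span. In eight of ten or more of these steps the class's median, added to the barrier at B3LYP-D3(BJ)/def2-SVP, gave the barrier at ωB97M-V/def2-TZVP to within 2.5 kcal/mol: on a next step of the class computed alike allow for that much. For this step too the sum came within the allowance: 12.8 kcal/mol, 0.0 kcal/mol from its barrier at ωB97M-V/def2-TZVP; taken as it is, the barrier at B3LYP-D3(BJ)/def2-SVP misses that at ωB97M-V/def2-TZVP by 6.3 kcal/mol; this step is itself among the 31 steps counted.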